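`COc1ccccc1[C:1]#[N+:2][N-:3][C:5](C)=[CH2:8]>>COc1ccccc1[C:1]1=[N:2][N:3]=[C:5](C)[CH2:8]1`

`CC(=O)c1ccc([C:1]#[N+:2][N-:3][C:5](C)=[CH2:8])cc1>>CC(=O)c1ccc([C:1]2=[N:2][N:3]=[C:5](C)[CH2:8]2)cc1`

Each of the two reactions drawn here, read from left to right, is a 1,5-electrocyclisation of an N-vinyl nitrile imine.

One thing separates the two drawings: the aryl group on C1. The 2-methoxyphenyl member carries a benzene ring with a methoxy group on the ring carbon next to the one bound to C1. The 4-acetylphenyl member carries a benzene ring with an acetyl group on the ring carbon straight across from the one bound to C1. The aryl ring is attached directly to C1, an atom that gains a bond in the reaction. The methoxy and acetyl groups themselves stand further off, out on that ring. Everything else in the two starting molecules is drawn alike. C1 is triply bonded to N2, N2 carries the plus charge, and N3 next to it carries the minus charge. N3 is bonded to C5, which bears a methyl group and is double-bonded to the methylene end, C8. In both members C1-C8 forms as the one new bond, closing the chain on itself, and no bond breaks outright. C1-N2 goes from a triple to a double bond, N3-C5 rises to a double bond, and C5-C8 drops to a single bond. The formal charges are gone in the drawn products. Each product is a neutral five-membered ring of three carbons and two adjacent nitrogens, with a ring methylene, a methyl group on one ring carbon and the aryl group on another.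

Either member's barrier starts from the reactant at its lowest located minimum; each structure is optimised at B3LYP-D3(BJ)/def2-SVP, and the harmonic frequencies are computed on it at the same level; at 1.0 kcal/mol or less a gap counts as too close to call; the level B3LYP-D3(BJ)/def2-SVP and the gas phase apply to every barrier here; 298.15 K and 1 atm, ideal gas, are the conditions of the free energies. The 2-methoxyphenyl member's barrier stands at 19.5 kcal/mol and the 4-acetylphenyl member's at 17.9 kcal/mol in electronic energy, a gap of 1.6 kcal/mol with the 4-acetylphenyl member as the lower. In free energy, the 2-methoxyphenyl member has a barrier of 19.4 kcal/mol and the 4-acetylphenyl member one of 18.3 kcal/mol, a gap of 1.1 kcal/mol with the 4-acetylphenyl member as the lower. With the change of the kind of energy the 2-methoxyphenyl member's barrier moves by -0.1 kcal/mol and the 4-acetylphenyl member's by +0.4 kcal/mol; with its sign, as the 4-acetylphenyl member's barrier less the 2-methoxyphenyl member's, the gap reads -1.6 kcal/mol and then -1.1 kcal/mol: a move of 0.5 kcal/mol. Across 86 counted pairs of 59 reactions in this class, the sizes of the moves have these medians: 0.7 kcal/mol for a barrier, 0.4 kcal/mol for a gap; for eight of ten gaps the move is 0.6 kcal/mol or less; counted over the 41 pairs whose gap is called in electronic energy: the same order in free energy in 30, the other order in none, too close to call in 11; the count takes in this pair too. As for a further pair of this class, take the gap in electronic energy as the estimate of the gap in free energy, usually to within 0.6 kcal/mol; a barrier by itself moves by 0.7 kcal/mol in the median, more than a gap (0.4 kcal/mol) but less than twice as far; how true the harmonic treatment is lies outside these numbers. Here the gap moves by 0.5 kcal/mol, which is within the allowance of 0.6 kcal/mol; the order of the two holds, with the 4-acetylphenyl member the lower in electronic energy as in free energy.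

How often such an estimate holds was counted on some computed cases of the class; for further cases it may hold less often.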